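What has to happen in `C[CH:3](C)[O:5][NH:9]CO>>C[CH:3](C)[N@H+:9](CO)[O-:5]`, and how far can I rely on a barrier for it?

C3-N9 has to form and C3-O5 has to break. This step is classed by the bonds that change in it: a carbon-nitrogen bond forms and a carbon-oxygen bond breaks; the other members are steps that start from one molecule, taken from two public data sets and computed anew, that share this pattern. For the class it counts which bonds change and which of them share an atom, nothing else in the molecule; no member has more than 10 non-hydrogen atoms.

Take the reactant as drawn. It is a hydroxylamine with an isopropyl group on oxygen and a hydroxymethyl group on nitrogen, and no atom in it carries a formal charge. C3 is the isopropyl carbon that bears two methyl groups and one hydrogen, and its fourth neighbour is O5. O5 stands between C3 and N9 and carries no hydrogen. N9 has O5, one hydrogen and the hydroxymethyl carbon as its three neighbours. The two bonds that change share C3, so the isopropyl group is handed from O5 to its neighbour N9 in the same step, and no other molecule takes part.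

The product is an amine oxide, and its new bond is C3-N9. N9 now bears four substituents and a formal positive charge, and it is drawn with a defined configuration. O5 now has N9 as its single neighbour and bears a formal negative charge.

Geometries from B3LYP-D3(BJ)/def2-SVP; on them electronic energies in the gas phase, barriers from the minimum at the reactant end of the path. At B3LYP-D3(BJ)/def2-SVP this step's barrier is 73.7 kcal/mol, at ωB97M-V/def2-TZVP 73.3 kcal/mol: a move by -0.4 kcal/mol. Among the 120 steps of its class computed alike the median move is -0.6 kcal/mol; between -2.1 kcal/mol and +3.6 kcal/mol lie eight of ten: this step lies inside that span. The class moves by -0.6 kcal/mol in the median, by less than its allowance; on a single step the median may help or not; what carries over to a next step computed alike is the barrier at B3LYP-D3(BJ)/def2-SVP plus the class's median, with an allowance of 4.2 kcal/mol, as an estimate of the barrier at ωB97M-V/def2-TZVP: the sum lay that near in eight of ten or more of the steps counted. This step's own barriers, 73.7 kcal/mol at B3LYP-D3(BJ)/def2-SVP and 73.3 kcal/mol at ωB97M-V/def2-TZVP, differ by 0.4 kcal/mol; with the median added the sum reads 73.1 kcal/mol and misses by 0.2 kcal/mol: within the allowance. This step is itself among the 120 steps counted.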